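Start with the groups in `C/[CH:2]=[CH:9]/[CH2:7][O:6]/[CH:8]=[CH:4]\c1cccc(C(F)(F)F)c1>>C[C@H:2]([CH:9]=[CH2:7])[C@@H:4](c1cccc(C(F)(F)F)c1)[CH:8]=[O:6]`. A methyl group sits on C2, and C4 carries an aryl ring with a trifluoromethyl group at its meta position. O6 stands between C7 and C8, and the drawn double bonds lie at C9-C2 and C4-C8. Reading across to the product, C4-C2 forms and O6-C7 breaks. C8-O6 rises to a double bond, C7-C9 rises to a double bond, C4-C8 drops to a single bond and C9-C2 drops to a single bond. The step drawn here, read from left to right, is a Claisen-type [3,3]-sigmatropic rearrangement of an allyl vinyl or allyl aryl ether, sulfide or amine. At the transition state the six reacting atoms form a ring, a chair.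

What has to be known before anyone quotes a barrier for this step? How high is the saddle point, which kind of energy is meant, and does the figure move when the kind of energy changes? What follows is electronic energy at ωB97M-V/def2-TZVP on geometries from B3LYP-D3(BJ)/def2-SVP in the gas phase wherever nothing else is named, with each barrier counted from the reactant at its lowest located minimum. On that footing the calculation gives a barrier in electronic energy above the reactant at its lowest located minimum at ωB97M-V/def2-TZVP//B3LYP-D3(BJ)/def2-SVP in the gas phase that comes to 29.8 kcal/mol.

What happens once zero-point energy is counted? The step then faces a barrier in electronic energy with zero-point energy above the reactant at its lowest located minimum at ωB97M-V/def2-TZVP//B3LYP-D3(BJ)/def2-SVP in the gas phase that comes to 28.5 kcal/mol.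

Enthalpy is the next thing to check. The enthalpy of activation is the difference in enthalpy between the transition state and the reactant, which takes in zero-point energy, thermal energy and the pressure-volume term. For this step the calculation finds a barrier in enthalpy above the reactant at its lowest located minimum at ωB97M-V/def2-TZVP//B3LYP-D3(BJ)/def2-SVP in the gas phase that comes to 28.0 kcal/mol.

A sceptic asks for free energy as well. Here the step has a barrier in free energy (harmonic, 1 atm) above the reactant at its lowest located minimum at ωB97M-V/def2-TZVP//B3LYP-D3(BJ)/def2-SVP in the gas phase that comes to 30.8 kcal/mol. Going from electronic energy to free energy (harmonic, 1 atm) at B3LYP-D3(BJ)/def2-SVP in the gas phase moves the barrier, counted from the reactant at its lowest located minimum, by 1.0 kcal/mol, which counts as about the same.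

Does the handling of the low modes matter? Handled the other way, the step presents a barrier in free energy (low modes after Grimme, 1 atm) above the reactant at its lowest located minimum at ωB97M-V/def2-TZVP//B3LYP-D3(BJ)/def2-SVP in the gas phase that comes to 29.7 kcal/mol.

And the standard state? The harmonic treatment comes with a barrier in free energy (harmonic, 1 M) above the reactant at its lowest located minimum at ωB97M-V/def2-TZVP//B3LYP-D3(BJ)/def2-SVP in the gas phase that comes to 30.8 kcal/mol. The other treatment comes with a barrier in free energy (low modes after Grimme, 1 M) above the reactant at its lowest located minimum at ωB97M-V/def2-TZVP//B3LYP-D3(BJ)/def2-SVP in the gas phase that comes to 29.7 kcal/mol.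

Where does the step lead? The step has a reaction energy in electronic energy between the minima at the two ends of the path at B3LYP-D3(BJ)/def2-SVP in the gas phase that comes to -11.4 kcal/mol. The step ends with a reaction energy in electronic energy between the minima at the two ends of the path at ωB97M-V/def2-TZVP//B3LYP-D3(BJ)/def2-SVP in the gas phase that comes to -14.8 kcal/mol.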